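On seeing the structures, the forecaster thought of a thermal dipolar cycloaddition in which three nitrogen atoms of one molecule close onto two carbon atoms of the other. The reaction is `N#CC[N:8]=[N+:6]=[N-:7].CN(C)C(=O)[C:3]#[CH:5]>>CN(C)C(=O)[c:3]1[n:7][n:6][n:8](CC#N)[cH:5]1`, and partner A is `N#CC[N:8]=[N+:6]=[N-:7]`, which bears N6, N7 and N8, and partner B is `[CH:5]#[C:3]C(=O)N(C)C`, which bears C3 and C5. As drawn, N8 carries the cyanomethyl group and N7 is the free terminus of the azide; C3 carries the dimethylamide group and C5 carries only a hydrogen. The bonds N8-C5 and N7-C3 form, and the product `CN(C)C(=O)c1cn(CC#N)nn1` contains a five-membered ring.

The forecaster reasoned that two sigma bonds would be made while nothing but pi bonding would be given up, so it expected a strongly downhill reaction. The forecaster inferred that the transition state should come well before the midpoint of bond making, and that both new bonds should still be long there. On the barrier, the forecaster argued that the amide group would make the alkyne a better acceptor than an unactivated one. It reasoned that the cyanomethyl group should make the azide a somewhat poorer donor. The forecaster mistakenly judged that joining N7 to the substituted carbon and N8 to the bare one would be the less ideal polarity match, which it expected to push the barrier up somewhat; in fact this is the better match, as it joins the azide's nucleophilic end, N8, to the alkyne's electrophilic end, C5. On the geometry, the forecaster pictured the bond to the terminal carbon C5 as the more advanced one, because that end could be approached freely and was thought to carry the larger acceptor lobe. The bond to C3 was expected to be the longer of the pair at the saddle point.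

The geometry comes first in the calculation. The optimised saddle point has a single imaginary frequency of 424i cm-1, and the path has a single stage. At the carbon that bears only hydrogen, the structure shows N8-C5 measuring 2.13 Å at the transition state. For this contact, the forecast of 2.15 Å for N8-C5 came out 0.02 Å too long, which counts as a hit. At the carbon that bears the dimethylamide group, the structure shows N7-C3 measuring 2.26 Å. The forecast of 2.30 Å for N7-C3 came out 0.04 Å too long, which counts as a hit. The ring bonds that these contacts become are found with N8-C5 measuring 1.35 Å at the product end of the path and N7-C3 measuring 1.37 Å.

How far the bonding has changed at the saddle point is a separate question from the distances. Throughout, by bond order is meant the Wiberg bond order in the IAO basis, by charge the IAO charge, at B3LYP-D3(BJ)/def2-SVP. The analysis assigns a bond order of 0.31 for N8-C5 at the transition state and a bond order of 0.26 for N7-C3. The bonds within each partner can be read alongside, with a bond order of 2.19 for N6-N7 and a bond order of 2.51 for C5-C3. Expressed as progress, the two forming bonds have made 22% of their change in bond order on average. Regarding the position of the saddle point along the path, the blind forecast that the transition state would be early holds: the transition state is early.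

The energies remain. By convention, energies are given in electronic energy at ωB97M-V/def2-TZVP//B3LYP-D3(BJ)/def2-SVP in the gas phase, unless something else is named, and a barrier is counted from the complex of the two partners. The ring closure comes with a -71.3 kcal/mol reaction energy in electronic energy between the minima at the two ends of the path at ωB97M-V/def2-TZVP//B3LYP-D3(BJ)/def2-SVP in the gas phase. A decomposition of the saddle point into its two fragments is available from the separated molecules: the 17.7 kcal/mol of electronic energy to distort partner A, the 6.9 kcal/mol of electronic energy to distort partner B and the electronic interaction energy of -13.5 kcal/mol between them add up to the barrier of 11.1 kcal/mol in electronic energy above the separated molecules at B3LYP-D3(BJ)/def2-SVP in the gas phase. Counted from the complex, the calculation finds a 20.9 kcal/mol barrier in electronic energy above the complex of the two partners at ωB97M-V/def2-TZVP//B3LYP-D3(BJ)/def2-SVP in the gas phase. On this height, the blind forecast of 20.0 kcal/mol for the barrier in electronic energy above the complex of the two partners at ωB97M-V/def2-TZVP//B3LYP-D3(BJ)/def2-SVP in the gas phase came out 0.9 kcal/mol too low, which counts as a hit.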